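Student: How high is the barrier when `N[CH2:3][CH2:1]O` hands two hydrogen atoms over to `[CH:4]#[C:5]C`, and how does the number depend on the level of theory that is named with it?

Tutor: Begin with the ring of six atoms that the reacting centres form at the saddle point: C1, H1, C5, C4, H3 and C3. Here is the labelled reaction: `C[C:5]#[CH:4].N[CH2:3][CH2:1]O>>C[CH:5]=[CH2:4].N/[CH:3]=[CH:1]\O`. In `N[CH2:3][CH2:1]O`, C1 carries the hydroxyl group and H1, and its neighbour C3 carries the amino group and H3. In `C[C:5]#[CH:4]`, C5 bears the methyl group and C4 is the terminal carbon of the triple bond. Two bonds form, C5-H1 and C4-H3. Two bonds break, H1-C1 and H3-C3. Within the same step C1-C3 rises to a double bond, while the triple bond C5-C4 is drawn as a double bond in the product. The products are `C=CC` and `N/C=C\O`.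

The saddle point and the minima on both sides were optimised at B3LYP-D3(BJ)/def2-SVP in the gas phase. Each other level is a single point on those structures. What does the geometry's own level give for the barrier? What do the other two levels give? What energy does the whole step have at each of them?

A word on convention comes before any energy: what follows is electronic energy at B3LYP-D3(BJ)/def2-SVP in the gas phase wherever nothing else is named, with each barrier counted from the separated molecules. Now the barriers, level by level: on the geometries optimised at B3LYP-D3(BJ)/def2-SVP, the saddle point's and those of the minima on both sides, the barrier in electronic energy above the separated molecules in the gas phase comes to 38.1 kcal/mol at B3LYP-D3(BJ)/def2-SVP, 50.1 kcal/mol at M06-2X/def2-TZVP and 49.1 kcal/mol at ωB97M-V/def2-TZVP.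

The reaction energies get a paragraph of their own. At the geometry's own level the step has a reaction energy in electronic energy between the separate, relaxed molecules of the two sides at B3LYP-D3(BJ)/def2-SVP in the gas phase that comes to -20.9 kcal/mol. The next single point yields a reaction energy in electronic energy between the separate, relaxed molecules of the two sides at M06-2X/def2-TZVP//B3LYP-D3(BJ)/def2-SVP in the gas phase that comes to -15.7 kcal/mol. The third level yields a reaction energy in electronic energy between the separate, relaxed molecules of the two sides at ωB97M-V/def2-TZVP//B3LYP-D3(BJ)/def2-SVP in the gas phase that comes to -17.2 kcal/mol.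

That leaves the shifts of the barrier, in the same order of levels. Set against B3LYP-D3(BJ)/def2-SVP, M06-2X/def2-TZVP//B3LYP-D3(BJ)/def2-SVP raises the barrier, counted from the separated molecules, by 12.0 kcal/mol, both in electronic energy in the gas phase. Set against B3LYP-D3(BJ)/def2-SVP, ωB97M-V/def2-TZVP//B3LYP-D3(BJ)/def2-SVP raises the barrier, counted from the separated molecules, by 10.9 kcal/mol, both in electronic energy in the gas phase.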